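What has to be made and broken in `CCC(=O)[C:2](=[CH2:7])[CH2:6][O:8][S@@:3](C)=O>>CCC(=O)[C:2]([CH2:7][S@:3](C)(=O)=[O:8])=[CH2:6]`, and what stands on each side?

C7-S3 has to be made and C6-O8 has to be broken. As drawn, from left to right, this step is a [2,3] rearrangement of an allyl sulfinate to an allyl sulfone.

On the left stands an ethyl ketone whose carbonyl carbon is bonded to C2. C2 is an alkene carbon: it carries a double bond to the methylene carbon C7 and a single bond to the methylene carbon C6. C6 bears O8, and O8 is singly bonded to S3. S3 carries a methyl group and a second oxygen, joined by a double bond, and has a configuration drawn at sulfur.

The molecule on the right is an ethyl ketone too, with the carbonyl carbon on C2, and here the methylene carbon C6 is the alkene end. The new bond C7-S3 joins sulfur to C7, which now stands between C2 and S3. C2-C6 rises to a double bond, and C7-C2 drops to a single bond. O8-S3 rises to a double bond, and O8 has no bond to carbon on the right. S3 holds two doubly bonded oxygens, a methyl group and C7 in the sulfone.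

All energies are electronic energies in the gas phase; one set of geometries, optimised at B3LYP-D3(BJ)/def2-SVP, serves both levels; a reaction energy is the difference between the reactant and the product, each at its lowest located minimum. For this step the calculation gives a reaction energy of -11.5 kcal/mol at M06-2X/def2-TZVP and of -13.6 kcal/mol at ωB97M-V/def2-TZVP: a shift of -2.1 kcal/mol. In this class, with 97 steps counted, the median shift is -2.1 kcal/mol, with eight of ten between -2.4 kcal/mol and -1.8 kcal/mol; this step, one of those counted, lies inside that span. Given a further step of the class, take 2.1 kcal/mol off the value at M06-2X/def2-TZVP, and the result estimates its reaction energy at ωB97M-V/def2-TZVP, with a margin of 0.3 kcal/mol, that span's farthest reach from its median; such a margin covers the move from one level to the other and says nothing of the error left at the second. Worked on this step, -11.5 kcal/mol less 2.1 kcal/mol makes -13.6 kcal/mol: the value at ωB97M-V/def2-TZVP, to the tenth.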